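A: Begin with the ring of atoms in which the bonds change, drawn here as `CC(C)[N+:7]([B-:4](Cl)(Cl)[CH2:1][CH:2]=[CH2:9])=[CH2:8]>>CC(C)[N:7]([B:4](Cl)Cl)[CH2:8][CH2:9][CH:2]=[CH2:1]`. Walking round it, we pass C1, C2, C9, C8, N7 and B4, six atoms in all.

B: Which bonds have to form and which have to break on that walk?

A: C9-C8 forms and C1-B4 breaks. C9-C2 drops to a single bond, C2-C1 rises to a double bond, and N7-C8 drops to a single bond.

B: Give the step its name.

A: The step drawn here, read from left to right, is a transfer of the allyl group from boron to the imine carbon within the adduct of an allylborane with an imine, over a ring of six, giving an aminoborane.

B: What sits on the reacting atoms?

A: B4 carries two chlorine atoms and a formal negative charge. N7 carries an isopropyl group and a formal positive charge. C8 and C9 are each a methylene end, with nothing else attached.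

B: That leaves several questions open. What shape does the ring take at the saddle point, and how long are the two bonds in play there?

A: The calculation finds a chair. The optimised structure has C9-C8 at 2.00 Å and C1-B4 at 1.81 Å at the transition state. For comparison, the two ends of the path have C1-B4 at 1.63 Å at the reactant end of the path and C9-C8 at 1.55 Å at the product end of the path.

B: Is there a common yardstick for the two bonds?

A: There is: by bond order is meant the Wiberg bond order in the IAO basis, by charge the IAO charge, at B3LYP-D3(BJ)/def2-SVP. The saddle point has C9-C8 with a bond order of 0.51 at the transition state and C1-B4 with a bond order of 0.63.

B: How far has each bond come, then?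

A: C9-C8 has made 50% of its change in bond order, and C1-B4 has made 29% of its change in bond order. C9-C8 is further along than C1-B4 at the transition state.

B: And which one moves sooner along the path?

A: Along the path C9-C8 changes before C1-B4. As for the path as a whole, the saddle point is early, and the path runs in one stage.

B: What charge do the two carbons of the new bond carry on the way there?

A: The calculation starts with C9 with a charge of -0.33 e at the reactant end of the path and C8 with a charge of -0.05 e. The saddle point then has C9 with a charge of -0.29 e at the transition state and C8 with a charge of -0.10 e.

B: How high is the climb to that saddle point?

A: Unless something else is named, an energy here is an electronic energy at B3LYP-D3(BJ)/def2-TZVP on geometries from B3LYP-D3(BJ)/def2-SVP in the gas phase and a barrier is counted from the reactant at its lowest located minimum. The calculation gives a barrier that comes to 10.3 kcal/mol above the reactant at its lowest located minimum, in electronic energy at B3LYP-D3(BJ)/def2-TZVP//B3LYP-D3(BJ)/def2-SVP in the gas phase.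

B: And with a continuum medium around the adduct?

A: Going from the gas phase to the SMD (solvation model based on density) continuum model of acetonitrile at B3LYP-D3(BJ)/def2-SVP, in electronic energy, raises the barrier, counted from the reactant at its lowest located minimum, by 1.4 kcal/mol. For the second medium, going from the gas phase to the SMD (solvation model based on density) continuum model of toluene at B3LYP-D3(BJ)/def2-SVP, in electronic energy, moves the barrier, counted from the reactant at its lowest located minimum, by 0.4 kcal/mol: the two values count as about the same.

B: Where does the step end, back in the gas phase?

A: It ends with a reaction energy of -16.7 kcal/mol between the reactant and the product, each at its lowest located minimum, in electronic energy at B3LYP-D3(BJ)/def2-TZVP//B3LYP-D3(BJ)/def2-SVP in the gas phase.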